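`C[S@:9](=O)[O:5][CH2:1][C:6](c1cccc([N+](=O)[O-])c1)=[CH2:7]`

A methyl group and a doubly bonded oxygen sit on the sulfur S9, and a nitrophenyl group, its nitro group meta to the point of attachment, sits on C6, in the reaction as drawn: `C[S@:9](=O)[O:5][CH2:1][C:6](c1cccc([N+](=O)[O-])c1)=[CH2:7]>>C[S@@:9](=O)([CH2:7][C:6](c1cccc([N+](=O)[O-])c1)=[CH2:1])=[O:5]`. The step drawn here, read from left to right, is a [2,3] rearrangement of an allyl sulfinate to an allyl sulfone.

What is each molecule? In the reactant, S9 has three partners: the methyl carbon, the doubly bonded oxygen and O5. O5 is joined to the methylene carbon C1, C1 is joined to C6, and C6 is doubly bonded to the methylene end C7. In the product, S9 has four partners: the methyl carbon, two doubly bonded oxygens and C7. C7 is joined to C6, and C6 is doubly bonded to the methylene end C1.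

Which bonds change? The new bond C7-S9 forms, joining sulfur to the alkene end. The carbon-oxygen bond C1-O5 breaks. C7-C6 drops to a single bond, C6-C1 rises to a double bond, and O5-S9 rises to a double bond.

What sits at the two carbon ends? C1 and C7 each carry two hydrogens and no other group. Of the three allyl carbons, C6 alone bears a substituent, and it carries no hydrogen.

What shape do the reacting atoms take at the saddle point? There S9, O5, C1, C6 and C7 form a ring of five atoms.

Every structure stays as optimised in the gas phase; a solvent model changes the energy alone; the level is B3LYP-D3(BJ)/def2-SVP throughout, and the kind of energy is electronic; a barrier is counted from the reactant at its lowest located minimum. For this step the calculation gives a barrier of 36.5 kcal/mol in the gas phase and of 34.6 kcal/mol in a conductor-like polarizable continuum model of toluene: a change of -1.9 kcal/mol. Across the 96 steps counted in this class, a median shift of -1.7 kcal/mol is found, and a span of -2.4 kcal/mol to -1.4 kcal/mol for eight of ten; this step, itself counted, lies within that span. Where a further step of this class comes in, the estimate of the barrier in the conductor-like model of toluene is the value in the gas phase less 1.7 kcal/mol; that estimate has a margin of 0.7 kcal/mol, the span's greatest distance from the median; the margin is on the shift alone, not on how true the continuum model is. For the step at hand, 36.5 kcal/mol less 1.7 kcal/mol gives 34.8 kcal/mol; the calculation in the conductor-like model of toluene gives 34.6 kcal/mol; the two lie 0.2 kcal/mol apart, inside the margin; the barrier in the gas phase, left as it is, lies 1.9 kcal/mol from the value computed in the conductor-like model of toluene.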